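`N#C[C:9]1=[C:3](C#N)[C@:1]2(c3cc(F)cc(F)c3)[CH:4]=[CH:7][C@H:8]1[CH2:5][CH2:10]2`

Question: which bonds change in the step below, and where does this step stand within its class?

C1 carries a difluorophenyl group and C8 a hydrogen. Next to them, C3 and C9 each carry a cyano group, while C4 and C7 each carry a hydrogen. C5 and C10 are methylene carbons. The step as drawn is `N#C[C:9]1=[C:3](C#N)[C@:1]2(c3cc(F)cc(F)c3)[CH:4]=[CH:7][C@H:8]1[CH2:5][CH2:10]2>>N#C[c:9]1[c:3](C#N)[c:1](-c2cc(F)cc(F)c2)[cH:4][cH:7][cH:8]1.[CH2:5]=[CH2:10]`. The step drawn here, read from left to right, is a retro-Diels-Alder loss of an alkene from a bicyclooctadiene to an arene.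

The reactant, `N#C[C:9]1=[C:3](C#N)[C@:1]2(c3cc(F)cc(F)c3)[CH:4]=[CH:7][C@H:8]1[CH2:5][CH2:10]2`, has two bridgehead carbons, C1 and C8, joined by three bridges: C3 and C9 in the first, C4 and C7 in the second, C10 and C5 in the third. The first product, `N#C[c:9]1[cH:8][cH:7][cH:4][c:1](-c2cc(F)cc(F)c2)[c:3]1C#N`, is a benzene ring built from C9, C3, C1, C4, C7 and C8. The second product, `[CH2:5]=[CH2:10]`, is ethene, made up of C5 and C10.

Two bonds break: C1-C10 and C8-C5. No pair of atoms is newly bonded on the product side, as every bond between carbons of the products is already present in the reactant. C5-C10 rises to a double bond. C1-C3, C1-C4, C9-C8 and C8-C7, each drawn single in the reactant, gain double-bond character in the arene ring. C3-C9 and C7-C4, the two ring double bonds drawn in the reactant, stand in the first product as bonds of that same arene ring.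

Reaction energies are differences between the separate, relaxed molecules of the two sides; both levels are run on one set of geometries, from B3LYP-D3(BJ)/def2-SVP; all energies are electronic energies in the gas phase. At B3LYP/def2-SVP this step's reaction energy is -8.9 kcal/mol; at B3LYP-D3(BJ)/def2-SVP it is 0.0 kcal/mol, a shift of +8.9 kcal/mol. In this class, with 149 steps counted, shifts run from +7.2 kcal/mol to +9.4 kcal/mol in eight cases of ten, with a median of +8.0 kcal/mol; among those counted, this step lies inside that span. For a further step in this class, the class's rule gives that step's reaction energy at B3LYP-D3(BJ)/def2-SVP as the one at B3LYP/def2-SVP plus 8.0 kcal/mol, give or take 1.4 kcal/mol, as far as that span reaches from the median; it is the shift's spread that the margin measures: how near either level comes to the true value is another matter. On this step: -8.9 kcal/mol plus 8.0 kcal/mol gives -0.9 kcal/mol, against 0.0 kcal/mol at B3LYP-D3(BJ)/def2-SVP, a gap of 0.9 kcal/mol, inside the margin.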